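`CC(C)[C:2]1=[CH:6][CH2:10][S:4](=O)(=O)[CH2:3][CH:5]=[CH:1]1>>CC(C)/[C:2]([CH:6]=[CH2:10])=[CH:1]/[CH:5]=[CH2:3].O=[S:4]=O`

`N#Cc1cccc([C:2]2=[CH:6][CH2:10][S:4](=O)(=O)[CH2:3][CH:5]=[CH:1]2)c1>>N#Cc1cccc(/[C:2]([CH:6]=[CH2:10])=[CH:1]/[CH:5]=[CH2:3])c1.O=[S:4]=O`

Read from left to right, both reactions drawn here are of one class: each is a cheletropic loss of sulfur dioxide from a 2,7-dihydrothiepine 1,1-dioxide to a hexa-1,3,5-triene whose middle double bond is cis along the chain.

The isopropyl member and the 3-cyanophenyl member differ in a single group, the one on C2. In the isopropyl member that group is joined to C2 through its central carbon; in the 3-cyanophenyl member it is a benzene ring joined to C2 through one ring carbon, with a cyano group at the meta position of that ring. Each reactant is a seven-membered ring of six carbon atoms and one sulfur atom, and the sulfur atom bears two oxygen atoms. Around the ring, S4 is bonded to C10 and C3, and the two ring double bonds are C2-C6 and C1-C5. In both members two bonds break, C10-S4 and C3-S4, and no bond forms between atoms that were unbonded in the reactant. C10-C6, C2-C1 and C5-C3 each rise to a double bond, while C6-C2 and C1-C5 each drop to a single bond. C2 is on neither bond that breaks: C6 stands between C2 and C10, and C1 and C5 stand between C2 and C3. The products are sulfur dioxide, which holds S4 and its two oxygen atoms, and an open chain running C10, C6, C2, C1, C5, C3, with methylene ends at C10 and C3 and the varied group still on C2.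

At 1.0 kcal/mol or less a gap counts as too close to call; the level and the medium stay the same throughout: B3LYP-D3(BJ)/def2-SVP, in the gas phase; no structure is optimised anew for the other kind of energy: geometries and harmonic frequencies are those of B3LYP-D3(BJ)/def2-SVP; either member's barrier starts from the reactant at its lowest located minimum; for the free energies every molecule counts as an ideal gas at 1 atm and 298.15 K.

The isopropyl member comes to a barrier of 21.4 kcal/mol in electronic energy, the 3-cyanophenyl member to one of 20.2 kcal/mol, a gap of 1.2 kcal/mol with the 3-cyanophenyl member as the lower.

In free energy one finds a barrier of 17.0 kcal/mol for the isopropyl member and of 16.3 kcal/mol for the 3-cyanophenyl member, a gap of 0.7 kcal/mol: too close to call.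

The isopropyl member's barrier moves by -4.4 kcal/mol from electronic energy to free energy, the 3-cyanophenyl member's by -3.9 kcal/mol; the gap, the 3-cyanophenyl member's barrier less the isopropyl member's, goes from -1.2 kcal/mol to -0.7 kcal/mol: a move of 0.5 kcal/mol.

For the 128 pairs counted in this class, which 92 reactions make up, a barrier's move has a median size of 4.3 kcal/mol, a gap's move one of 0.4 kcal/mol, and eight of ten gaps move by no more than 0.8 kcal/mol; the order that is called in electronic energy, in 67 pairs, stands in free energy in 53, is turned round in none and is too close to call in 14; the count takes in this pair too.

With a further pair of the class in view, the gap in free energy is usually found within 0.8 kcal/mol of the gap in electronic energy; against a gap's 0.4 kcal/mol, a barrier's own median move is 4.3 kcal/mol: twice as much or more; none of these numbers says how accurate the harmonic treatment is.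

The gap of this pair moves by 0.5 kcal/mol, which lies within the 0.8 kcal/mol that covers eight cases of ten; the pair's order, called in electronic energy, comes too close to call in free energy.

How often such an estimate holds was counted on some computed cases of the class; for further cases it may hold less often.

Outside that comparison, on the same geometries, the more reliable ωB97M-V/def2-TZVP gives electronic barriers of 38.5 kcal/mol for the isopropyl member and 37.3 kcal/mol for the 3-cyanophenyl member.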